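`Cl/[CH:1]=[CH:2]/[CH:7]=[CH2:8].O=C[CH:4]=[CH2:3]`

Let us start with the ring in which the bonds change: six atoms, C1, C2, C7, C8 from the diene `C=C/C=C/Cl` and C3, C4 from the dienophile `C=CC=O`. In labels the whole step is `Cl/[CH:1]=[CH:2]/[CH:7]=[CH2:8].O=C[CH:4]=[CH2:3]>>O=C[C@@H:4]1[C@H:1](Cl)[CH:2]=[CH:7][CH2:8][CH2:3]1`. C8-C3 forms and C1-C4 forms. C8-C7 drops to a single bond, C2-C1 drops to a single bond, C3-C4 drops to a single bond, and C7-C2 rises to a double bond. The diene is s-cis and the approach is endo. The chlorine stands on C1 and the aldehyde group on C4, so in the product `O=C[C@H]1CCC=C[C@H]1Cl` the two groups are neighbours on a cyclohexene ring.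

Now we ask how high the saddle point lies, and at once a second question comes up: high in which kind of energy, and by which method? We fix a convention: energies are given in electronic energy at ωB97M-V/def2-TZVP//B3LYP-D3(BJ)/def2-SVP in the gas phase, unless something else is named, and a barrier is counted from the separated molecules.

With that settled, we write on the board a barrier of 16.3 kcal/mol in electronic energy above the separated molecules at ωB97M-V/def2-TZVP//B3LYP-D3(BJ)/def2-SVP in the gas phase.

Next we walk through the kinds of energy. Zero-point energy is the vibrational energy that a molecule keeps even in its ground vibrational state. Including it, we have a barrier of 18.6 kcal/mol in electronic energy with zero-point energy above the separated molecules at ωB97M-V/def2-TZVP//B3LYP-D3(BJ)/def2-SVP in the gas phase. The thermal terms come next, and they lead to a barrier of 17.5 kcal/mol in enthalpy above the separated molecules at ωB97M-V/def2-TZVP//B3LYP-D3(BJ)/def2-SVP in the gas phase. What does the free energy do? For the correction itself, going from electronic energy to free energy (harmonic, 1 atm) at B3LYP-D3(BJ)/def2-SVP in the gas phase raises the barrier, counted from the separated molecules, by 15.3 kcal/mol. On our board that makes a barrier of 31.6 kcal/mol in free energy (harmonic, 1 atm) above the separated molecules at ωB97M-V/def2-TZVP//B3LYP-D3(BJ)/def2-SVP in the gas phase. With the other standard state the same saddle point has a barrier of 29.7 kcal/mol in free energy (harmonic, 1 M) above the separated molecules at ωB97M-V/def2-TZVP//B3LYP-D3(BJ)/def2-SVP in the gas phase.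

Then the method, with the geometries kept as they are. Side by side, the barrier in electronic energy above the separated molecules in the gas phase, always with the saddle point and the minima on both sides as optimised at B3LYP-D3(BJ)/def2-SVP, comes to 8.7 kcal/mol at B3LYP-D3(BJ)/def2-SVP, 18.8 kcal/mol at B3LYP/6-31G(d), 15.0 kcal/mol at M06-2X/def2-TZVP and 16.3 kcal/mol at ωB97M-V/def2-TZVP. Against the geometry's own method, going from B3LYP-D3(BJ)/def2-SVP to B3LYP/6-31G(d)//B3LYP-D3(BJ)/def2-SVP, in electronic energy in the gas phase, raises the barrier, counted from the separated molecules, by 10.0 kcal/mol. Likewise, going from B3LYP-D3(BJ)/def2-SVP to M06-2X/def2-TZVP//B3LYP-D3(BJ)/def2-SVP, in electronic energy in the gas phase, raises the barrier, counted from the separated molecules, by 6.3 kcal/mol.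

One entry is still missing, the treatment of the low modes, and with it the calculation arrives at a barrier of 31.9 kcal/mol in free energy (low modes after Grimme, 1 atm) above the separated molecules at ωB97M-V/def2-TZVP//B3LYP-D3(BJ)/def2-SVP in the gas phase.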